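`O[CH:7]=[O:1].N/[N:9]=[CH:5]/N`

Notes to self: C7 carries a hydroxyl group and a hydrogen and has a double bond to O1, while C5 carries an amino group and a hydrogen and has a double bond to N9, which bears an amino group of its own. The reaction as drawn is `O[CH:7]=[O:1].N/[N:9]=[CH:5]/N>>N[N:9]1[C@H:7](O)[O:1][C@H:5]1N`. The steps of one class all share one pattern of changing bonds between the same elements; in this step a carbon-nitrogen bond forms, a carbon-oxygen bond forms, a carbon-nitrogen double bond becomes a single bond and a carbon-oxygen double bond becomes a single bond; the members are steps that start from two molecules, taken from a public data set and computed anew. In the steps of one class the same bonds change and the same ones share an atom; the members have at most 9 non-hydrogen atoms.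

One molecule is formic acid, `[O:1]=[CH:7]O`, with C7 as its carbon and O1 as its carbonyl oxygen. The other, `N/[CH:5]=[N:9]/N`, is an open chain of four non-hydrogen atoms: an amino nitrogen, N9, C5 and a terminal amino nitrogen. Each new bond links an atom of the acid's double bond to an atom of the chain's double bond. N9-C7 is a new bond, and C5-O1 is a new bond in the same step. C7-O1 drops to a single bond, and C5-N9 drops to a single bond. At the saddle point, N9, C7, O1 and C5 form a ring of four atoms.

The product, `N[C@@H:5]1[O:1][C@@H:7](O)[N:9]1N`, has a new four-membered ring. O1 is its oxygen, bonded to both ring carbons, and N9 is its nitrogen, also bonded to both and still bearing the amino group. C7 and C5 are each drawn as stereocentres, with the hydroxyl group on C7 and the amino group on C5.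

Gas phase, electronic energies, barriers from the separated molecules; the geometries come from B3LYP-D3(BJ)/def2-SVP. This step's barrier is 38.2 kcal/mol at B3LYP/def2-SVP and 33.7 kcal/mol at B3LYP-D3(BJ)/def2-SVP: it moves by -4.5 kcal/mol. That move has a median of -4.7 kcal/mol in its class (88 steps computed alike) and runs from -5.9 kcal/mol to -3.9 kcal/mol in eight of ten: this step lies inside that span. Take the barrier at B3LYP/def2-SVP of a next step computed alike and add the median of its class; the barrier at B3LYP-D3(BJ)/def2-SVP should lie within 1.2 kcal/mol of that: it held in eight of ten or more of these steps. This step's own barriers, 38.2 kcal/mol at B3LYP/def2-SVP and 33.7 kcal/mol at B3LYP-D3(BJ)/def2-SVP, differ by 4.5 kcal/mol; once the median is added the distance is 0.2 kcal/mol (the sum: 33.5 kcal/mol): within the allowance. This step is one of the 88 steps counted.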